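The problem as it is set: take the step `O=[C:1]1O[CH:2]1/[CH:8]=[CH:7]/O>>O=[C:1]1O[CH:2]=[CH:8][CH:7]1O`, a single molecule on each side. How high is the barrier, and what is the reaction energy? The convention for the answer is this: barriers are counted from the reactant as the data set optimised it on its own; unless something else is named they are given in electronic energy, in the gas phase, at B3LYP-D3/TZVP. The RGD1 data set reports no path followed from this saddle point at a DFT level; it assigned the saddle point to this reaction with a trained classifier; the energies, at B3LYP-D3/TZVP, are the set's own, and the bond orders and charges are ours, at B3LYP-D3(BJ)/def2-SVP on the set's geometries. The data set lists this step in the opposite direction: the side told here as the reactant is the one that it lists as the product, and the barrier told here is counted from the data set's own energies of the saddle point and of that side.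

I begin with the drawing of the reactant. C1 is a carbonyl carbon. It sits in a ring of three atoms with the ring oxygen and C2. C2 carries a two-carbon alkene, C8 and then C7, and C7 bears a hydroxyl group. Now the drawing of the product. The ring has five atoms: C1, the ring oxygen, C2, C8 and C7. C1 keeps its carbonyl oxygen and its ring oxygen on both sides.

Which bonds change? I commit to four. C1-C2 breaks. C7-C1 forms. C7-C8 drops to a single bond. C2-C8 rises to a double bond. The carbonyl carbon is bonded to one terminus of the three-carbon unit in the reactant and to the other terminus in the product. The reacting atoms C1, C2, C8 and C7 make a ring of four at the saddle point.

What kind of transition state should I picture? I have a forecast made from the structures alone. The forecaster reasoned that stretching C1-C2 would leave C1 with both oxygens as a carboxylate-like fragment, while C2 would lose electron density. It reasoned that the positive charge would spread over C2, C8 and C7, and that the hydroxyl group would push it toward C7. The forecaster thought that this polar cleavage would steer the new bond to C7. It expected the cleavage to be easy, since the small ring would give way and the cationic fragment would be stabilised. It therefore expected C1-C2 to be stretched a good deal at the saddle point, and it expected C7-C1 to be long and only beginning to form. The barrier should then be moderate, in the forecaster's view.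

Now the geometry of the saddle point. On the breaking bond: the blind forecast of 2.15 Å for C1-C2 at the transition state is 0.25 Å longer than the calculated value. On the forming bond: the forecast of 2.55 Å for C7-C1 is 0.23 Å longer than the calculated value.

How far has each bond changed there? I need a definition before I read bond orders: charges are IAO charges and bond orders are Wiberg bond orders in the IAO basis, at B3LYP-D3(BJ)/def2-SVP on the data set's geometries. The calculation gives a bond order of 0.43 for C1-C2 at the transition state and a bond order of 0.27 for C7-C1. In shares of the change, C1-C2 has made 55% of its change in bond order, and C7-C1 has made 29% of its change in bond order. On the two side by side: at the transition state, C1-C2 is further along than C7-C1. The two bonds of the three-carbon unit are my next question. For them the calculation gives a bond order of 1.41 for C7-C8 at the transition state and a bond order of 1.46 for C2-C8.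

How much charge stands on the reacting carbons? The polar picture makes me ask. The calculation puts 0.43 e on C1, -0.01 e on C2 and 0.06 e on C7.

Where does the saddle point stand between the two sides? On the average, the two forming and breaking bonds have made 42% of their change in bond order on average. The calculation's classification is that this is a central transition state.

Now the energy, which is what was asked. For this four-atom arrangement the calculation gives a barrier of 51.7 kcal/mol in electronic energy at B3LYP-D3/TZVP in the gas phase (above the reactant as the data set optimised it on its own). On the height of the barrier: the blind forecast of 18.0 kcal/mol for the barrier in electronic energy at B3LYP-D3/TZVP in the gas phase (above the reactant as the data set optimised it on its own) lies 33.7 kcal/mol under the calculated value.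

Then the balance between the two rings. The calculation gives a reaction energy in electronic energy at B3LYP-D3/TZVP in the gas phase (between the molecules of the two sides, each as the data set optimised it on its own) that comes to -23.3 kcal/mol. For the way back from the five-membered ring it gives a reverse barrier of 75.0 kcal/mol in electronic energy at B3LYP-D3/TZVP in the gas phase (above the product as the data set optimised it on its own).

In short: a barrier of 51.7 kcal/mol in electronic energy at B3LYP-D3/TZVP in the gas phase (above the reactant as the data set optimised it on its own); a reaction energy of -23.3 kcal/mol in electronic energy at B3LYP-D3/TZVP in the gas phase (between the molecules of the two sides, each as the data set optimised it on its own).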